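`CC(=O)CC[C:3](C)([CH3:4])[Se@@:9](C)=[O:6]`

The selenium atom Se9 sits on C3 and carries a methyl group and the oxygen O6, drawn with a double bond. C3 also bears two methyl groups, one of them C4 with its hydrogen H4, and a chain of two methylene groups that runs to a methyl ketone: `CC(=O)CC[C:3](C)([CH3:4])[Se@@:9](C)=[O:6]>>CC(=O)CC[C:3](C)=[CH2:4].C[Se:9][OH:6]`. As drawn, from left to right, this step is a selenoxide syn elimination. The right-hand side has two molecules. One is the ketone with its chain now ending in an alkene. The other is a small selenium compound in which Se9 has a methyl group and a single bond to O6. H4 passes from C4 to O6: H4-C4 breaks and H4-O6 forms, which puts a hydroxyl group on selenium. C3-Se9 breaks, and Se9 leaves the carbon chain with O6 attached. C4-C3 rises to a double bond, which makes C4 a terminal methylene and leaves C3 with one methyl group and the chain. Nothing was optimised in a solvent model: the gas-phase geometries are kept, and the energy in such a model is computed on them as they are; every barrier here is an electronic energy at B3LYP-D3(BJ)/def2-SVP; barriers are heights above the reactant at its lowest located minimum. From a conductor-like polarizable continuum model of acetonitrile to the SMD (solvation model based on density) continuum model of acetonitrile this step's barrier goes from 20.5 kcal/mol to 20.1 kcal/mol; the shift with the change of model is -0.4 kcal/mol. Looking at all 148 counted steps of this class, the shift of the barrier has -0.4 kcal/mol as its median and -0.7 kcal/mol to -0.1 kcal/mol as the span of eight in ten; this step is not one of the counted; it lies within that span. Where a further step of this class comes in, the estimate of the barrier in the SMD model of acetonitrile is the value in the conductor-like model of acetonitrile less 0.4 kcal/mol, the margin being 0.3 kcal/mol (so far does the span reach from its median); the margin tells how well the one model's barrier can stand in for the other's, nothing on either model's accuracy; at 0.3 kcal/mol the margin is over half of the median's 0.4 kcal/mol: the rule says which way the barrier shifts rather than how far. Put to this step, the rule gives 20.5 kcal/mol less 0.4 kcal/mol, or 20.1 kcal/mol: to the tenth the barrier computed in the SMD model of acetonitrile; the barrier in the conductor-like model of acetonitrile, left as it is, lies 0.4 kcal/mol from the value computed in the SMD model of acetonitrile. On the same geometries the more reliable ωB97M-V/def2-TZVP puts this step's gas-phase barrier 8.9 kcal/mol higher than B3LYP-D3(BJ)/def2-SVP does.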